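`[H]/N=[C:3](/[C:1]#[CH:2])[C:7](C)(O)[OH:8]`

At the saddle point the reacting atoms form a ring of six: H8, O8, C7, C3, C1 and C2. All the bonds that change lie in that ring.

What does the starting molecule look like? It is `[H]/N=[C:3](/[C:1]#[CH:2])[C:7](C)(O)[OH:8]`. C3 carries the imine nitrogen, the alkyne C1-C2 and the carbon C7. C7 in turn holds a methyl group and two hydroxyl groups, and one of these is O8 with its hydrogen H8.

Which bonds must go, and which must come? O8-H8 breaks and C7-C3 breaks, while C2-H8 forms. The hydrogen thus passes from oxygen to the terminal alkyne carbon, and the molecule falls into two fragments. C7-O8 rises to a double bond, which gives the acid `CC(=O)O`. C3-C1 rises to a double bond, and C1-C2 drops from a triple to a double bond. The other fragment, with its chain of cumulated double bonds, is `C=C=C=N`.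

Where were the structures found? The saddle point and the minima on both sides of it were optimised at B3LYP-D3(BJ)/def2-SVP in the gas phase. Each other level is a single point on those structures.

Which convention do the energies obey? Here what follows is electronic energy at B3LYP-D3(BJ)/def2-SVP in the gas phase wherever nothing else is named, with each barrier counted from the minimum at the reactant end of the path.

How much does the barrier move when the dispersion term is left off and all else is kept? In the calculation, going from B3LYP-D3(BJ)/def2-SVP to B3LYP/def2-SVP//B3LYP-D3(BJ)/def2-SVP, in electronic energy in the gas phase, moves the barrier, counted from the minimum at the reactant end of the path, by 0.6 kcal/mol, which counts as about the same.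

And what happens on passing to the third level? Here going from B3LYP-D3(BJ)/def2-SVP to M06-2X/def2-TZVP//B3LYP-D3(BJ)/def2-SVP, in electronic energy in the gas phase, raises the barrier, counted from the minimum at the reactant end of the path, by 9.3 kcal/mol.

How high, then, is the barrier at each level? Computed for this hydrogen transfer and cleavage, with the saddle point and the minima on both sides kept as optimised at B3LYP-D3(BJ)/def2-SVP, the barrier in electronic energy above the minimum at the reactant end of the path in the gas phase comes to 33.6 kcal/mol at B3LYP-D3(BJ)/def2-SVP, 34.3 kcal/mol at B3LYP/def2-SVP and 43.0 kcal/mol at M06-2X/def2-TZVP.

What of the energy between the two ends of the path? The geometry's own level yields a reaction energy in electronic energy between the minima at the two ends of the path at B3LYP-D3(BJ)/def2-SVP in the gas phase that comes to -9.3 kcal/mol. Next comes a reaction energy in electronic energy between the minima at the two ends of the path at B3LYP/def2-SVP//B3LYP-D3(BJ)/def2-SVP in the gas phase that comes to -10.6 kcal/mol. The series closes with a reaction energy in electronic energy between the minima at the two ends of the path at M06-2X/def2-TZVP//B3LYP-D3(BJ)/def2-SVP in the gas phase that comes to -1.6 kcal/mol.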